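`C=C/[CH:6]=[CH:8]\[CH:7]=[CH:2]/[CH2:9]C1CCC1>>C=C[CH2:6]/[CH:8]=[CH:7]\[CH:2]=[CH:9]\C1CCC1`

`C=C/[CH:6]=[CH:8]\[CH:7]=[CH:2]/[CH2:9]c1ccc(C(F)(F)F)cc1>>C=C[CH2:6]/[CH:8]=[CH:7]\[CH:2]=[CH:9]\c1ccc(C(F)(F)F)cc1`

One class holds both reactions shown: taken from left to right as drawn, either one is a [1,5]-sigmatropic hydrogen shift.

In the cyclobutyl member and the 4-(trifluoromethyl)phenyl member alike, a chain of seven carbons stands on each side of the arrow, with the named atoms in the row C6, C8, C7, C2, C9, a vinyl group on C6 and the varied group on C9. The left-hand side of each reaction is a triene whose saturated carbon is C9, which carries H9, a second hydrogen and the varied group. The right-hand side is an isomer of that triene: another triene, with a conjugated diene and an isolated double bond, whose saturated carbon is C6, which carries the former H9, a second hydrogen and the vinyl group. The right-hand side has an H9-C6 bond that the left-hand side lacks, and the H9-C9 bond is gone. C9-C2 rises to a double bond, and so does C7-C8. C2-C7 drops to a single bond, and so does C8-C6. The one group that differs stands on C9: the cyclobutyl member has a four-membered carbon ring there, joined through one ring carbon, and the 4-(trifluoromethyl)phenyl member has a phenyl ring, joined through one ring carbon and bearing the trifluoromethyl group at the position para to that carbon. On the left-hand side this group sits on an atom whose bonds change, the carbon holding H9. On the right-hand side it sits on that same atom, now a doubly bonded end of the diene, with C2, C7 and C8 between it and C6.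

Lower means more negative or less positive, and a lower member is named only where the two differ by more than 1.0 kcal/mol; right-hand side less left-hand side, taken between the reactant and the product, each at its lowest located minimum: that is either member's reaction energy; the same structures, those optimised at B3LYP-D3(BJ)/def2-SVP, are used at both levels; the four reaction energies are electronic energies, computed for the gas phase. Taken at B3LYP/def2-SVP, the reaction energy is 3.7 kcal/mol in the cyclobutyl member's case and 0.1 kcal/mol in the 4-(trifluoromethyl)phenyl member's; the two differ by 3.6 kcal/mol, with the 4-(trifluoromethyl)phenyl member the lower. The reaction energies at B3LYP-D3(BJ)/def2-SVP are 4.9 kcal/mol (the cyclobutyl member) and 1.0 kcal/mol (the 4-(trifluoromethyl)phenyl member), so that the 4-(trifluoromethyl)phenyl member lies 3.9 kcal/mol lower. The 4-(trifluoromethyl)phenyl member's reaction energy less the cyclobutyl member's equals the energy of an exchange on paper, in which the 4-(trifluoromethyl)phenyl member's reaction runs forwards and the cyclobutyl member's backwards. The cyclobutyl member's reaction energy shifts by +1.2 kcal/mol between B3LYP/def2-SVP and B3LYP-D3(BJ)/def2-SVP; the 4-(trifluoromethyl)phenyl member's shifts by +0.9 kcal/mol; the difference between the two changes by 0.3 kcal/mol, from -3.6 kcal/mol to -3.9 kcal/mol. For this class the count runs over 243 pairs, which draw on 139 reactions: one reaction energy shifts by 0.7 kcal/mol and a pair's difference by 0.4 kcal/mol (median sizes); in eight pairs out of ten the difference changes by 1.1 kcal/mol at most; of 134 pairs with a lower member at B3LYP/def2-SVP, that member is still the lower at B3LYP-D3(BJ)/def2-SVP in 117, the other one in 2, and the call is too close in 15; this pair was itself counted for the class. Looking ahead to the next pair of this class, carry the difference at B3LYP/def2-SVP over unchanged; eight times out of ten the difference at B3LYP-D3(BJ)/def2-SVP lies within 1.1 kcal/mol of that; in 117 of the 134 ranked pairs the lower member stays the same; for a single reaction energy the median shift is 0.7 kcal/mol: above a difference's 0.4 kcal/mol, yet under twice that; the 1.1 kcal/mol reflects how the differences scatter, not how accurate either level is. For this pair the rule is off by 0.3 kcal/mol, a miss within the 1.1 kcal/mol that covers eight pairs in ten; at B3LYP/def2-SVP as at B3LYP-D3(BJ)/def2-SVP, the lower reaction energy belongs to the 4-(trifluoromethyl)phenyl member.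

How often such an estimate holds was counted on some computed cases of the class; for further cases it may hold less often.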